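Which bonds change between the labelled atoms in the step `Br[C:3]#[CH:6].Br[B:1](Br)[Br:9]>>Br/[C:3](=[CH:6]/[Br:9])[B:1](Br)Br`? The alkyne `[CH:6]#[C:3]Br` is a terminal one: C3 carries a bromine atom, C6 carries a hydrogen atom, and the two carbons share a triple bond. The second molecule, `Br[B:1](Br)[Br:9]`, is boron tribromide, with three bromine atoms on B1, one of them labelled Br9. As drawn, from left to right, this step is a haloboration of an alkyne, boron and the halogen adding to one side over four centres. Two new bonds form: C3-B1 joins the bromine-bearing alkyne carbon to boron, and C6-Br9 joins the terminal carbon to the labelled bromine. One bond breaks, B1-Br9, as Br9 passes from boron to C6. C3-C6, triple in the alkyne, is double in `[Br:9]/[CH:6]=[C:3](/Br)[B:1](Br)Br`. In that product, C3 bears bromine and boron, C6 bears hydrogen and Br9, and boron bears two bromine atoms. As drawn, Br9 stands cis to B1 across the double bond and trans to the bromine on C3. Nothing was optimised in a solvent model: the gas-phase geometries are kept, and the energy in such a model is computed on them as they are; one level serves throughout, B3LYP-D3(BJ)/def2-SVP, and the energies are electronic; barriers are heights above the separated molecules. For this step the calculation gives a barrier of 14.0 kcal/mol in the gas phase and of 10.5 kcal/mol in a conductor-like polarizable continuum model of acetonitrile: a change of -3.5 kcal/mol. Across the 56 steps counted in this class, the same change of medium shifts the barrier by -3.3 kcal/mol in the median, and by -5.6 kcal/mol to -1.0 kcal/mol in eight of ten; this step is one of the counted; it lies within that span. Should a further step of the class come up, to get the barrier in the conductor-like model of acetonitrile, take 3.3 kcal/mol off the one in the gas phase; the margin on that is 2.3 kcal/mol (so far does the span reach from its median); the margin tells how well the one medium's barrier can stand in for the other's, nothing on the continuum model's accuracy; more than half of the median shift is margin here (2.3 kcal/mol of 3.3 kcal/mol): the direction carries to a further step, the size much less so. On the present step 14.0 kcal/mol less 3.3 kcal/mol comes out at 10.7 kcal/mol, beside 10.5 kcal/mol computed in the conductor-like model of acetonitrile, so that 0.2 kcal/mol lies between the two, inside the margin; the barrier in the gas phase, left as it is, lies 3.5 kcal/mol from the value computed in the conductor-like model of acetonitrile.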